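`C/[C:3](N)=[N:6]\[C:2](=O)[NH:8]N`

N8-C3 has to be made and N8-C2 has to be broken, and you can read both off the drawing: `C/[C:3](N)=[N:6]\[C:2](=O)[NH:8]N>>C[C@:3](N)([N:6]=[C:2]=O)[NH:8]N`. What changes in this step is this: a carbon-nitrogen bond forms, a carbon-nitrogen bond breaks, a carbon-nitrogen single bond becomes a double bond and a carbon-nitrogen double bond becomes a single bond; the class of this step holds steps that start from one molecule, taken from a public data set and computed anew, that share one pattern of such changes with it. Membership goes by the changing bonds and by which of them share an atom, not by what else the molecule bears; the largest member has 10 non-hydrogen atoms.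

What are you looking at on the left? One open-chain molecule, with no ring anywhere in it. C3 carries a methyl group and an amino group and is joined by a double bond to N6. N6 links by a single bond to C2, the carbon of a carbonyl group. C2 also holds N8, and N8 has one hydrogen and a single bond to a terminal amino group. What happens to N8? Its bond to C2 is lost, and its new bond goes to C3, two bonds along the chain from C2. C3-N6 drops to a single bond, and C2-N6 rises to a double bond. At the saddle point the reacting atoms N8, C3, N6 and C2 form a ring of four atoms. What is new on the right? C3 now bears four different groups, the methyl group, the amino group, N6 and N8, and is drawn with a defined configuration. C2 has double bonds to N6 and to oxygen, an isocyanate group on N6.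

Geometries from B3LYP-D3(BJ)/def2-SVP; on them electronic energies in the gas phase, barriers from the minimum at the reactant end of the path. At M06-2X/def2-TZVP this step's barrier is 40.7 kcal/mol, at ωB97M-V/def2-TZVP 38.8 kcal/mol: a move by -1.9 kcal/mol. Over 116 steps of the class, computed alike, that change has a median of -1.6 kcal/mol; its middle eight tenths run from -2.4 kcal/mol to -0.6 kcal/mol: this step lies inside that span. Take the barrier at M06-2X/def2-TZVP of a next step computed alike and add the median of its class; the barrier at ωB97M-V/def2-TZVP should lie within 1.0 kcal/mol of that: in the class itself that held for eight of ten or more of the steps. With nothing added this step's barriers at M06-2X/def2-TZVP and at ωB97M-V/def2-TZVP lie 1.9 kcal/mol apart; adding the median gives 39.1 kcal/mol and leaves 0.3 kcal/mol: within the allowance. The 116 steps counted include this step.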